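How high is the barrier for this azide and this alkene, and what becomes of that number when the level of theory changes?

Start with the drawing, and take it slowly: `CS(=O)(=O)[N:1]=[N+:5]=[N-:9].NC(=O)[CH:6]=[CH2:7]>>CS(=O)(=O)[N:1]1[N:5]=[N:9][C@@H:6](C(N)=O)[CH2:7]1` N1 is the azide end that carries the methanesulfonyl group, N5 is the central nitrogen, and N9 is the open end of the chain. On the alkene, C6 carries the amide group through its carbonyl carbon, while C7 is a plain methylene end. As drawn, from left to right, this step is a 1,3-dipolar cycloaddition of an azide to an alkene. Two bonds form, N1-C7 and N9-C6, so the product holds a ring of five atoms. In that product N1-N5 drops to a single bond, and so does C7-C6.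

The saddle point of this step, where the reacting atoms form a ring of five atoms, and the minima on both sides were optimised at B3LYP-D3(BJ)/def2-SVP. Every other level you will meet here is a single point on those same geometries. That leaves three questions for you to keep in mind. How high is the barrier at the geometry's own level? What do the other levels give on those structures? And how large is each shift against the geometry's own level?

The setting, unless another is named: electronic energy, B3LYP-D3(BJ)/def2-SVP, the gas phase, with a barrier measured from the separated molecules. For the first question, the step has a 6.9 kcal/mol barrier above the separated molecules, in electronic energy at B3LYP-D3(BJ)/def2-SVP in the gas phase. The single points open with a 15.4 kcal/mol barrier above the separated molecules, in electronic energy at B3LYP/def2-SVP//B3LYP-D3(BJ)/def2-SVP in the gas phase. Next on the list stands a 12.1 kcal/mol barrier above the separated molecules, in electronic energy at B3LYP-D3(BJ)/def2-TZVP//B3LYP-D3(BJ)/def2-SVP in the gas phase. A different name then brings a 12.2 kcal/mol barrier above the separated molecules, in electronic energy at M06-2X/6-311+G(d,p)//B3LYP-D3(BJ)/def2-SVP in the gas phase. The same name with another basis set brings a 16.6 kcal/mol barrier above the separated molecules, in electronic energy at M06-2X/def2-TZVP//B3LYP-D3(BJ)/def2-SVP in the gas phase. The list closes with a 12.9 kcal/mol barrier above the separated molecules, in electronic energy at ωB97X-D/6-311+G(d,p)//B3LYP-D3(BJ)/def2-SVP in the gas phase.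

Now look at the far end of the path, taking the levels in the same order. The geometry's own level gives a reaction energy of -28.5 kcal/mol between the separate, relaxed molecules of the two sides, in electronic energy at B3LYP-D3(BJ)/def2-SVP in the gas phase. The single points then give a reaction energy of -21.8 kcal/mol between the separate, relaxed molecules of the two sides, in electronic energy at B3LYP/def2-SVP//B3LYP-D3(BJ)/def2-SVP in the gas phase, and after it a reaction energy of -21.3 kcal/mol between the separate, relaxed molecules of the two sides, in electronic energy at B3LYP-D3(BJ)/def2-TZVP//B3LYP-D3(BJ)/def2-SVP in the gas phase. The next pair consists of a reaction energy of -31.4 kcal/mol between the separate, relaxed molecules of the two sides, in electronic energy at M06-2X/6-311+G(d,p)//B3LYP-D3(BJ)/def2-SVP in the gas phase and a reaction energy of -27.1 kcal/mol between the separate, relaxed molecules of the two sides, in electronic energy at M06-2X/def2-TZVP//B3LYP-D3(BJ)/def2-SVP in the gas phase. The final entry is a reaction energy of -31.4 kcal/mol between the separate, relaxed molecules of the two sides, in electronic energy at ωB97X-D/6-311+G(d,p)//B3LYP-D3(BJ)/def2-SVP in the gas phase.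

That brings us to the third question, the shifts in the barrier. Beginning with the dispersion term, at B3LYP-D3(BJ)/def2-SVP, in electronic energy, the D3(BJ) dispersion term lowers the barrier, counted from the separated molecules, by 8.5 kcal/mol. As for the basis set on that same name, going from B3LYP-D3(BJ)/def2-SVP to B3LYP-D3(BJ)/def2-TZVP//B3LYP-D3(BJ)/def2-SVP, in electronic energy in the gas phase, raises the barrier, counted from the separated molecules, by 5.2 kcal/mol. For the next name on the list, going from B3LYP-D3(BJ)/def2-SVP to M06-2X/6-311+G(d,p)//B3LYP-D3(BJ)/def2-SVP, in electronic energy in the gas phase, raises the barrier, counted from the separated molecules, by 5.3 kcal/mol. With its other basis set, going from B3LYP-D3(BJ)/def2-SVP to M06-2X/def2-TZVP//B3LYP-D3(BJ)/def2-SVP, in electronic energy in the gas phase, raises the barrier, counted from the separated molecules, by 9.7 kcal/mol. Finally, going from B3LYP-D3(BJ)/def2-SVP to ωB97X-D/6-311+G(d,p)//B3LYP-D3(BJ)/def2-SVP, in electronic energy in the gas phase, raises the barrier, counted from the separated molecules, by 6.0 kcal/mol.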